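`C[C@@H:6]1[CH:3]=[C:5](C2CC2)[CH2:1][S:7]1(=O)=O>>C/[CH:6]=[CH:3]/[C:5](C1CC1)=[CH2:1].O=[S:7]=O`

`C[C@H:6]1[CH:3]=[C:5](C2CCC2)[CH2:1][S:7]1(=O)=O>>C/[CH:6]=[CH:3]/[C:5](C1CCC1)=[CH2:1].O=[S:7]=O`

Each of the two reactions drawn here, read from left to right, is a cheletropic loss of sulfur dioxide from a 3-sulfolene to a diene.

One change separates the two structures: the cyclopropyl member carries a three-membered carbon ring on C5, and the cyclobutyl member carries a four-membered carbon ring there. Each reactant is a five-membered ring of one sulfur and four carbons, with two oxygens on the sulfur, a methyl group on one ring carbon and one ring double bond. Going round the ring by label: S7, C1, C5, C3, C6, and back to S7. C1 is a methylene, C6 bears the methyl group, and C3 and C5 share the double bond. Both members break the same two bonds, C1-S7 and C6-S7, which frees S7 with its two oxygens. No new bond forms between atoms that were unconnected. In the carbon chain, C3-C5 drops to a single bond, C6-C3 rises to a double bond and C5-C1 rises to a double bond. The products are sulfur dioxide and an open-chain diene with the methyl group on C6 and a methylene end at C1. The varied ring sits on C5, which keeps its three neighbours and is directly bonded to C1, an atom that loses its bond to S7.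

Every barrier below is computed at B3LYP-D3(BJ)/def2-SVP in the gas phase; the geometries come from B3LYP-D3(BJ)/def2-SVP for both kinds of energy, the harmonic frequencies from the same level; the two barriers have one kind of zero: the reactant at its lowest located minimum; gaps of 1.0 kcal/mol or less are left uncalled; for the free energies every molecule counts as an ideal gas at 1 atm and 298.15 K.

In electronic energy one finds a barrier of 18.3 kcal/mol for the cyclopropyl member and of 19.7 kcal/mol for the cyclobutyl member: the cyclopropyl member has the lower one, by 1.4 kcal/mol.

In free energy the barrier is 15.9 kcal/mol for the cyclopropyl member and 16.8 kcal/mol for the cyclobutyl member; with 0.9 kcal/mol between the two, the barriers are too close to call.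

Between electronic energy and free energy the two barriers move by -2.4 kcal/mol (the cyclopropyl member) and -2.9 kcal/mol (the cyclobutyl member); the gap between the two, counted as the cyclobutyl member's barrier less the cyclopropyl member's, changes from +1.4 kcal/mol to +0.9 kcal/mol, by 0.5 kcal/mol.

Across 397 counted pairs of 293 reactions in this class, the sizes of the moves have these medians: 2.5 kcal/mol for a barrier, 0.4 kcal/mol for a gap; for eight of ten gaps the move is 1.2 kcal/mol or less; counted over the 225 pairs whose gap is called in electronic energy: the same order in free energy in 179, the other order in none, too close to call in 46; this pair is one of those counted.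

Should a further pair of this class come up, the estimate of the gap in free energy is the gap in electronic energy, to within 1.2 kcal/mol in eight cases of ten; a barrier by itself moves by 2.5 kcal/mol in the median, at least twice as far as a gap (0.4 kcal/mol); these numbers are on the change of the kind of energy alone, not on how true the harmonic treatment is.

The gap of this pair moves by 0.5 kcal/mol, which lies within the 1.2 kcal/mol of eight in ten; the pair's order, called in electronic energy, comes too close to call in free energy.

How often such an estimate holds was counted on some computed cases of the class; for further cases it may hold less often.

Outside that comparison, on the same geometries, the more reliable ωB97M-V/def2-TZVP gives electronic barriers of 32.8 kcal/mol for the cyclopropyl member and 34.5 kcal/mol for the cyclobutyl member.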